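The azide `[N-:6]=[N+:8]=[N:2]c1cccc(Cl)c1` has N2 bearing a phenyl ring with a chlorine meta to it, N8 in the middle of the nitrogen chain and N6 at its free end. On the other partner, `[CH2:3]=[CH:5]CC#N`, C3 is a terminal methylene and C5 bears a cyanomethyl group, which places the cyano group one carbon away from the double bond. The reaction as drawn is `Clc1cccc([N:2]=[N+:8]=[N-:6])c1.N#CC[CH:5]=[CH2:3]>>N#CC[C@@H:5]1[N:6]=[N:8][N:2](c2cccc(Cl)c2)[CH2:3]1`.

The step drawn here, read from left to right, is a 1,3-dipolar cycloaddition of an azide to an alkene.

Two bonds form, N2-C3 and N6-C5, and a ring of five atoms closes through N2, N8, N6, C5 and C3. C3-C5 drops to a single bond. N2-N8 drops to a single bond too.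

The forecaster reasoned that the meta chlorine would make the aryl group electron-poor and lower the azide's frontier orbitals. It reasoned that the cyano group would exert only a weak inductive pull on the double bond. The forecaster judged the alkene unactivated, and it expected a barrier a little below that of a plain terminal alkene. For the reaction energy, the forecaster reasoned that two pi bonds would be traded for two sigma bonds. It thought that the azide would give up its linear arrangement, and it concluded that the step should be clearly exothermic.

How high is the barrier? Energies are given in electronic energy at ωB97M-V/def2-TZVP//B3LYP-D3(BJ)/def2-SVP in the gas phase and a barrier is counted from the separated molecules, unless something else is named. The calculation finds a barrier of 18.3 kcal/mol in electronic energy above the separated molecules at ωB97M-V/def2-TZVP//B3LYP-D3(BJ)/def2-SVP in the gas phase. The blind forecast of 21.0 kcal/mol for the barrier in electronic energy above the separated molecules at ωB97M-V/def2-TZVP//B3LYP-D3(BJ)/def2-SVP in the gas phase proved 2.7 kcal/mol too high.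

That is one way of quoting this saddle point. The complex of the two partners offers a second starting point. The same saddle point then presents a barrier of 23.2 kcal/mol in electronic energy above the complex of the two partners at ωB97M-V/def2-TZVP//B3LYP-D3(BJ)/def2-SVP in the gas phase. For the distance between the two zeros, counted from the complex of the two partners the barrier in electronic energy at B3LYP-D3(BJ)/def2-SVP in the gas phase is 7.1 kcal/mol higher than counted from the separated molecules. One caution: in a basis of this size each partner borrows the other's basis functions once the two are close, which lowers the complex and the transition state by a few kcal/mol against the separated molecules (basis-set superposition).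

What does the choice of method do to the same structures? Side by side, with the saddle point and the minima on both sides kept as optimised at B3LYP-D3(BJ)/def2-SVP, the barrier in electronic energy above the separated molecules in the gas phase comes to 12.2 kcal/mol at B3LYP-D3(BJ)/def2-SVP, 10.3 kcal/mol at B3LYP-D3(BJ)/6-31G(d), 15.3 kcal/mol at PBE0-D3(BJ)/def2-TZVP, 17.6 kcal/mol at ωB97X-D/6-311+G(d,p) and 18.3 kcal/mol at ωB97M-V/def2-TZVP. The shifts against the level of the geometries can be taken one at a time. In electronic energy in the gas phase, the change from B3LYP-D3(BJ)/def2-SVP to B3LYP-D3(BJ)/6-31G(d)//B3LYP-D3(BJ)/def2-SVP lowers the barrier, counted from the separated molecules, by 1.9 kcal/mol. Next, in electronic energy in the gas phase, the change from B3LYP-D3(BJ)/def2-SVP to PBE0-D3(BJ)/def2-TZVP//B3LYP-D3(BJ)/def2-SVP raises the barrier, counted from the separated molecules, by 3.1 kcal/mol. Then, in electronic energy in the gas phase, the change from B3LYP-D3(BJ)/def2-SVP to ωB97X-D/6-311+G(d,p)//B3LYP-D3(BJ)/def2-SVP raises the barrier, counted from the separated molecules, by 5.4 kcal/mol.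

The continuum solvents come at the end of this survey. At B3LYP-D3(BJ)/def2-SVP, in electronic energy, a conductor-like polarizable continuum model of acetonitrile in place of the gas phase raises the barrier, counted from the separated molecules, by 1.5 kcal/mol. At B3LYP-D3(BJ)/def2-SVP, in electronic energy, the SMD (solvation model based on density) continuum model of acetonitrile in place of the gas phase moves the barrier, counted from the separated molecules, by 0.2 kcal/mol: the two values count as about the same. For toluene, at B3LYP-D3(BJ)/def2-SVP, in electronic energy, a conductor-like polarizable continuum model of toluene in place of the gas phase moves the barrier, counted from the separated molecules, by 0.9 kcal/mol: the two values count as about the same. Likewise, at B3LYP-D3(BJ)/def2-SVP, in electronic energy, the SMD (solvation model based on density) continuum model of toluene in place of the gas phase moves the barrier, counted from the separated molecules, by 0.5 kcal/mol: the two values count as about the same.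

The step leads to the ring `N#CC[C@H]1CN(c2cccc(Cl)c2)N=N1`. The geometry's own method records a reaction energy of -21.8 kcal/mol in electronic energy between the minima at the two ends of the path at B3LYP-D3(BJ)/def2-SVP in the gas phase. The path ends with a reaction energy of -26.1 kcal/mol in electronic energy between the minima at the two ends of the path at ωB97M-V/def2-TZVP//B3LYP-D3(BJ)/def2-SVP in the gas phase. The separated molecules yield a reaction energy of -31.4 kcal/mol in electronic energy between the separate, relaxed molecules of the two sides at ωB97M-V/def2-TZVP//B3LYP-D3(BJ)/def2-SVP in the gas phase. The blind forecast of -25.0 kcal/mol for the reaction energy in electronic energy between the separate, relaxed molecules of the two sides at ωB97M-V/def2-TZVP//B3LYP-D3(BJ)/def2-SVP in the gas phase proved 6.4 kcal/mol too high.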